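Question: for the rearrangement `C[N:3]1C[C:7]1(C)[O:2][CH:9]=O>>C[N:3](C[C:7](C)=[O:2])[CH:9]=O`, how high is the barrier, and how does the number move when the level of theory changes?

Answer. Start with the reactant `C[N:3]1C[C:7]1(C)[O:2][CH:9]=O`. N3 carries a methyl group and sits in a ring of three atoms with a methylene carbon and C7. C7 carries a second methyl group and the oxygen O2, and O2 in turn holds the formyl carbon C9. In the product `C[N:3](C[C:7](C)=[O:2])[CH:9]=O` the small ring is gone. N3 now holds the formyl group, and C7 is the carbon of a ketone. Reading the two drawings against each other gives the list of changes: N3-C9 forms, C9-O2 breaks, N3-C7 breaks, and C7-O2 rises to a double bond. The formyl group thus passes from O2 to N3 while the ring opens. At the saddle point the reacting atoms N3, C9, O2 and C7 form a ring of four atoms.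

Two things are open. How high is the climb to this saddle point? By how much does the answer move from one level to another?

First the convention: unless something else is named, an energy here is an electronic energy at B3LYP-D3(BJ)/def2-SVP in the gas phase, and a barrier is counted from the minimum at the reactant end of the path. The stationary points were optimised at that level, and every other level is a single point on those structures. For the climb the calculation finds a barrier in electronic energy above the minimum at the reactant end of the path at B3LYP-D3(BJ)/def2-SVP in the gas phase that comes to 31.3 kcal/mol. The step ends with a reaction energy in electronic energy between the minima at the two ends of the path at B3LYP-D3(BJ)/def2-SVP in the gas phase that comes to -33.6 kcal/mol.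

Now the next level by name. Here the computed result is a barrier in electronic energy above the minimum at the reactant end of the path at M06-2X/def2-TZVP//B3LYP-D3(BJ)/def2-SVP in the gas phase that comes to 33.5 kcal/mol. As for the shift, set against B3LYP-D3(BJ)/def2-SVP, M06-2X/def2-TZVP//B3LYP-D3(BJ)/def2-SVP raises the barrier, counted from the minimum at the reactant end of the path, by 2.2 kcal/mol, both in electronic energy in the gas phase. The end points are separated by a reaction energy in electronic energy between the minima at the two ends of the path at M06-2X/def2-TZVP//B3LYP-D3(BJ)/def2-SVP in the gas phase that comes to -27.7 kcal/mol.

The remaining level yields a barrier in electronic energy above the minimum at the reactant end of the path at ωB97M-V/def2-TZVP//B3LYP-D3(BJ)/def2-SVP in the gas phase that comes to 31.6 kcal/mol. With it goes a reaction energy in electronic energy between the minima at the two ends of the path at ωB97M-V/def2-TZVP//B3LYP-D3(BJ)/def2-SVP in the gas phase that comes to -30.2 kcal/mol. Set against B3LYP-D3(BJ)/def2-SVP, ωB97M-V/def2-TZVP//B3LYP-D3(BJ)/def2-SVP moves the barrier, counted from the minimum at the reactant end of the path, by 0.3 kcal/mol, which counts as about the same, both in electronic energy in the gas phase.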